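How high is the barrier for this step, and how much does that number change from one level of theory to another?

The bonds come first. In `COC(=O)C1=C(C(F)(F)F)[C@H:6]2[N:4]=[N:7][C@:5]1(C)[N:3]=[N:1]2>>COC(=O)c1c(C(F)(F)F)[cH:6][n:4][n:7][c:5]1C.[N:1]#[N:3]`, two bonds have to break, C5-N3 and N1-C6, and no new bond has to be made between atoms that were apart. C5 and C6 are the bridgeheads of the reactant. Three bridges join them: N3-N1, N4-N7 and a two-carbon bridge that carries the ester group and the trifluoromethyl group. C5 also bears the methyl group, and C6 bears a hydrogen. Once C5-N3 and N1-C6 are gone, N3-N1 becomes the triple bond of `N#N`, and C5-N7 and C6-N4 gain double-bond character in the six-membered ring of `COC(=O)c1c(C(F)(F)F)cnnc1C`.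

As drawn, from left to right, this step is a retro-Diels-Alder loss of dinitrogen from the bicyclic adduct of an azine and an alkyne.

So what stands between the bicyclic reactant and these products, and what reaction energy separates the two sides? How far do those numbers differ between levels? The saddle point and the minima on both sides were optimised at B3LYP-D3(BJ)/def2-SVP, and every other level here is a single point on those structures.

The level here is B3LYP-D3(BJ)/def2-SVP in the gas phase and the kind of energy electronic energy, save where another is named; a barrier is measured from the reactant at its lowest located minimum. The calculation finds a 1.0 kcal/mol barrier in electronic energy above the reactant at its lowest located minimum at B3LYP-D3(BJ)/def2-SVP in the gas phase. For the whole step there is a reaction energy in electronic energy between the separate, relaxed molecules of the two sides at B3LYP-D3(BJ)/def2-SVP in the gas phase that comes to -56.7 kcal/mol.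

The next level changes the basis set alone. On those geometries we now get a 1.0 kcal/mol barrier in electronic energy above the reactant at its lowest located minimum at B3LYP-D3(BJ)/6-31G(d)//B3LYP-D3(BJ)/def2-SVP in the gas phase. The whole step shows a reaction energy in electronic energy between the separate, relaxed molecules of the two sides at B3LYP-D3(BJ)/6-31G(d)//B3LYP-D3(BJ)/def2-SVP in the gas phase that comes to -55.0 kcal/mol. From B3LYP-D3(BJ)/def2-SVP to B3LYP-D3(BJ)/6-31G(d)//B3LYP-D3(BJ)/def2-SVP the barrier, counted from the reactant at its lowest located minimum, moves by 0.0 kcal/mol, which counts as about the same; both barriers are in electronic energy in the gas phase.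

Now take a different functional, on the basis set of the geometry's own level. Here the saddle point carries a 2.2 kcal/mol barrier in electronic energy above the reactant at its lowest located minimum at PBE0-D3(BJ)/def2-SVP//B3LYP-D3(BJ)/def2-SVP in the gas phase. For the two sides we get a reaction energy in electronic energy between the separate, relaxed molecules of the two sides at PBE0-D3(BJ)/def2-SVP//B3LYP-D3(BJ)/def2-SVP in the gas phase that comes to -49.3 kcal/mol. From B3LYP-D3(BJ)/def2-SVP to PBE0-D3(BJ)/def2-SVP//B3LYP-D3(BJ)/def2-SVP the barrier, counted from the reactant at its lowest located minimum, rises by 1.2 kcal/mol; both barriers are in electronic energy in the gas phase.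

Then the basis set changes, with that functional kept. On the same geometries there is now a 1.9 kcal/mol barrier in electronic energy above the reactant at its lowest located minimum at PBE0-D3(BJ)/def2-TZVP//B3LYP-D3(BJ)/def2-SVP in the gas phase. The step as a whole shows a reaction energy in electronic energy between the separate, relaxed molecules of the two sides at PBE0-D3(BJ)/def2-TZVP//B3LYP-D3(BJ)/def2-SVP in the gas phase that comes to -51.7 kcal/mol. From B3LYP-D3(BJ)/def2-SVP to PBE0-D3(BJ)/def2-TZVP//B3LYP-D3(BJ)/def2-SVP the barrier, counted from the reactant at its lowest located minimum, moves by 0.9 kcal/mol, which counts as about the same; both barriers are in electronic energy in the gas phase.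

A third functional remains, again on the basis set of the geometry's own level. The saddle point now carries a 2.4 kcal/mol barrier in electronic energy above the reactant at its lowest located minimum at ωB97X-D/def2-SVP//B3LYP-D3(BJ)/def2-SVP in the gas phase. For the two sides there is a reaction energy in electronic energy between the separate, relaxed molecules of the two sides at ωB97X-D/def2-SVP//B3LYP-D3(BJ)/def2-SVP in the gas phase that comes to -57.2 kcal/mol. From B3LYP-D3(BJ)/def2-SVP to ωB97X-D/def2-SVP//B3LYP-D3(BJ)/def2-SVP the barrier, counted from the reactant at its lowest located minimum, rises by 1.4 kcal/mol; both barriers are in electronic energy in the gas phase.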